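`C/[CH:9]=[CH:2]/C.Fc1cc(F)cc([C:7](=[O:10])[O:3][OH:6])c1>>C[C@@H:9]1[C@@H:2](C)[O:6]1.Fc1cc(F)cc([C:7]([OH:10])=[O:3])c1`

`C/[CH:9]=[CH:2]/Cl.Fc1cc(F)cc([C:7](=[O:10])[O:3][OH:6])c1>>C[C@@H:9]1[C@@H:2](Cl)[O:6]1.Fc1cc(F)cc([C:7]([OH:10])=[O:3])c1`

The two reactions drawn here belong to one class: read from left to right, each is an epoxidation of an alkene by a peracid (the Prilezhaev reaction).

What stays the same in both reactions is the oxidant and the full set of bond changes. The oxidant is a peracid: a benzene ring with two fluorine atoms, joined to the carbon C7, which carries the carbonyl oxygen O10 and the oxygen O3. O3 is bonded to O6, and O6 carries the hydrogen H6. Each alkene has a trans double bond between C9 and C2, and C9 carries a methyl group in both.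

In the methyl member and the chloro member alike, C9-O6 and C2-O6 form, and O6-O3 breaks. O6-H6 breaks and H6-O10 forms, placing the hydrogen on what was the carbonyl oxygen. C9-C2 drops to a single bond, C7-O10 drops to a single bond, and O3-C7 rises to a double bond.

The one group that differs sits on C2: a methyl group in the methyl member, a chlorine atom in the chloro member. C2 is itself a reacting atom, one of the two carbons that gain a bond to O6.

The alkene ends as an epoxide, a three-membered ring of two carbons and one oxygen. This ring carries two methyl groups in the methyl member, and one methyl group and one chlorine atom in the chloro member. The peracid ends as the matching difluorobenzoic acid in both.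

The energies at both levels rest on the geometries optimised at B3LYP-D3(BJ)/def2-SVP; a gap is called only where it is larger than 1.0 kcal/mol; the two barriers have the same kind of zero: the separated molecules; every barrier below is an electronic energy in the gas phase.

The barriers at M06-2X/def2-TZVP are 22.6 kcal/mol for the methyl member and 27.6 kcal/mol for the chloro member; between the two lies a gap of 5.0 kcal/mol, the methyl member being the lower.

The methyl member comes to a barrier of 18.5 kcal/mol at ωB97M-V/def2-TZVP, the chloro member to one of 23.6 kcal/mol, a gap of 5.1 kcal/mol with the methyl member as the lower.

The methyl member's barrier moves by -4.1 kcal/mol from M06-2X/def2-TZVP to ωB97M-V/def2-TZVP, the chloro member's by -4.0 kcal/mol; taken as the chloro member's barrier less the methyl member's, the gap is +5.0 kcal/mol at M06-2X/def2-TZVP and +5.1 kcal/mol at ωB97M-V/def2-TZVP, a move of 0.1 kcal/mol.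

Among 570 counted pairs that 412 reactions of the class form, the sizes of the moves have these medians: 4.1 kcal/mol for a barrier, 0.2 kcal/mol for a gap; for eight of ten gaps the move is 0.5 kcal/mol or less; where the gap is called at M06-2X/def2-TZVP, in 443 pairs, the order holds at ωB97M-V/def2-TZVP in 422, turns in none and is too close to call in 21; this pair is one of those counted.

If a further pair of this class is in question, the estimate of the gap at ωB97M-V/def2-TZVP is the gap at M06-2X/def2-TZVP, to within 0.5 kcal/mol in eight cases of ten; against a gap's 0.2 kcal/mol, a barrier's own median move is 4.1 kcal/mol: twice as much or more; what is counted is what the change of level does to a pair's gap, not the error of either level.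

This pair's gap moves by 0.1 kcal/mol, within the allowance of 0.5 kcal/mol; and the order stands: the lower barrier is the methyl member's at M06-2X/def2-TZVP and at ωB97M-V/def2-TZVP.

How often such an estimate holds was counted on some computed cases of the class; for further cases it may hold less often.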